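The bonds to make in `[CH:9]#[N+:5][CH2-:1].Clc1cccc([C:7]#[CH:3])c1>>Clc1cccc([C:7]2=[CH:3][CH2:1][N:5]=[CH:9]2)c1` are C9-C7 and C1-C3, and no bond has to break outright. As drawn, from left to right, this step is a 1,3-dipolar cycloaddition of a nitrile ylide to an alkyne. The left-hand partner is the small ylide, three heavy atoms in a chain: C9, N5, C1. C9 carries one hydrogen and a triple bond to N5, which bears a formal positive charge. C1 is a methylene end with a formal negative charge, joined to N5 by a single bond. The other partner is a terminal alkyne on a benzene ring. Its end carbon, C3, carries one hydrogen; its inner carbon, C7, carries the benzene ring, and a chlorine stands meta to C7 on that ring. The product is one molecule with a five-membered ring holding a single nitrogen, and the chlorinated benzene ring is a substituent on it. C9-C7 ties the ylide's hydrogen-bearing carbon to the aryl-bearing alkyne carbon, and C1-C3 ties the methylene end to the hydrogen-bearing alkyne end. C7-C3, a triple bond in the alkyne, is a double bond in the product. The carbon-nitrogen triple bond of the ylide is a carbon-nitrogen double bond in the product. The product carries no formal charge on N5 or C1. Both levels are run on one set of geometries, from B3LYP-D3(BJ)/def2-SVP; a reaction energy is the difference between the separate, relaxed molecules of the two sides; the energies are electronic, in the gas phase. This step's reaction energy is -92.2 kcal/mol at B3LYP-D3(BJ)/def2-SVP and -86.9 kcal/mol at B3LYP-D3(BJ)/def2-TZVP, a shift of +5.3 kcal/mol. Within the class, over 296 counted steps, the median shift is +5.6 kcal/mol and eight of ten fall between +5.1 kcal/mol and +6.4 kcal/mol; among those counted, this step lies inside that span. For a further step of this class, the estimate of the reaction energy at B3LYP-D3(BJ)/def2-TZVP is the value at B3LYP-D3(BJ)/def2-SVP plus 5.6 kcal/mol, allowing 0.8 kcal/mol, that span's farthest reach from its median; what the margin covers is the shift's spread among the counted steps, not the error of either level. This step by the rule: -92.2 kcal/mol plus 5.6 kcal/mol comes to -86.6 kcal/mol; the value computed at B3LYP-D3(BJ)/def2-TZVP is -86.9 kcal/mol, a gap of 0.3 kcal/mol, inside the margin.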